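Which bonds change in the step `C/[N+:3]([CH2-:7])=[CH:9]/C#N.FC(F)(F)[CH:1]=[CH2:8]>>C[N:3]1[CH2:7][C@@H:1](C(F)(F)F)[CH2:8][C@@H:9]1C#N`, and how high is its barrier?

In the ylide `C/[N+:3]([CH2-:7])=[CH:9]/C#N` a cyano group and one hydrogen sit on C9, and C9 is doubly bonded to N3, which carries a methyl group and the formal positive charge. The remaining neighbour of N3 is C7, a methylene end with the formal negative charge. In the alkene `FC(F)(F)[CH:1]=[CH2:8]` a trifluoromethyl group and one hydrogen sit on C1, and C8 is the unsubstituted methylene end of the double bond.

The step drawn here, read from left to right, is a 1,3-dipolar cycloaddition of an azomethine ylide to an alkene.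

Two bonds form, and each joins one end of the ylide to one end of the alkene. C9-C8 is a new bond between the carbon bearing the cyano group and the methylene end of the alkene. C7-C1 is a new bond between the methylene end of the ylide and the carbon bearing the trifluoromethyl group. C8-C1 drops to a single bond.

The product `C[N:3]1[CH2:7][C@@H:1](C(F)(F)F)[CH2:8][C@@H:9]1C#N` holds a new five-membered ring of N3, C7, C1, C8 and C9, with every ring bond single and no formal charges. N3 bears its methyl group as a neutral ring nitrogen. C1 bears the trifluoromethyl group and C9 the cyano group, each with one hydrogen and a defined configuration, and C8 links these two ring carbons.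

Geometries from B3LYP-D3(BJ)/def2-SVP; on them electronic energies in the gas phase, barriers from the complex of the two partners. The two molecules first bind to a complex that lies 9.7 kcal/mol below them at B3LYP-D3(BJ)/def2-SVP; the saddle point lies above that complex and 5.7 kcal/mol below the separated molecules: hence the barriers here count from the complex. Keep basis-set superposition in mind: with a double-zeta basis, partners that sit close use each other's basis functions, so the complex and the saddle point both come out a few kcal/mol too low relative to the separated molecules. 4.0 kcal/mol at B3LYP-D3(BJ)/def2-SVP, 5.1 kcal/mol at ωB97M-V/def2-TZVP: this step's barrier moves by +1.1 kcal/mol between the two. Of its class 308 steps are computed alike: for them that move has a median of +1.5 kcal/mol, and eight of ten lie between +0.4 kcal/mol and +2.5 kcal/mol: this step lies inside that span. What to allow for on a next step of this class computed alike: 1.1 kcal/mol around the barrier at B3LYP-D3(BJ)/def2-SVP with the class's median added, as in eight of ten or more of these steps. For this step the sum is 5.5 kcal/mol and the barrier at ωB97M-V/def2-TZVP 5.1 kcal/mol: 0.4 kcal/mol apart, within the allowance; with nothing added the two barriers lie 1.1 kcal/mol apart; this step is one of the 308 steps counted.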